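`C=C/[CH:7]=[N+:4](/C)[O-:1].CO[C:9](C)=[CH2:3]>>C=C[C@@H:7]1[N:4](C)[O:1][CH2:3][C@:9]1(C)OC`

`C=C/[CH:7]=[N+:4](/C)[O-:1].C[C:9](C(F)(F)F)=[CH2:3]>>C=C[C@H:7]1[N:4](C)[O:1][CH2:3][C@@:9]1(C)C(F)(F)F`

As drawn, from left to right, either reaction is a 1,3-dipolar cycloaddition of a nitrone to an alkene.

What stays the same comes from the nitrone: the methoxy member, drawn first, and the trifluoromethyl member, drawn second, start from one and the same molecule. In this nitrone, C7 is doubly bonded to N4 and carries a vinyl group. N4 carries a methyl group and a formal positive charge, and it is singly bonded to O1, which carries a formal negative charge. The partner in each member is an alkene whose terminal methylene carbon, C3, is doubly bonded to C9, and C9 also carries a methyl group. Two bonds form in both reactions: C7-C9 and O1-C3. C7-N4 drops to a single bond, and C9-C3 drops to a single bond; as drawn, no bond breaks. The one group that is changed stands on C9: a methoxy group, attached through its oxygen, in the methoxy member, and a trifluoromethyl group, attached through its carbon, in the trifluoromethyl member. C9 is one end of the new bond C7-C9, which places the changed group directly on an atom that gains a bond. Each product is an uncharged isoxazolidine, a five-membered ring running O1, N4, C7, C9, C3. In it, N4 bears the methyl group, C7 the vinyl group, and C9 both the methyl group and the changed group.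

The zero of both barriers is the separated molecules; the geometries come from the gas phase for both media; gaps of 1.0 kcal/mol or less are left uncalled; every barrier below is an electronic energy at B3LYP-D3(BJ)/def2-SVP. In the gas phase the barrier is 21.5 kcal/mol for the methoxy member and 13.3 kcal/mol for the trifluoromethyl member; between the two lies a gap of 8.2 kcal/mol, the trifluoromethyl member being the lower. For the methoxy member the barrier in a conductor-like polarizable continuum model of acetonitrile is 24.8 kcal/mol, for the trifluoromethyl member it is 15.9 kcal/mol: the trifluoromethyl member has the lower barrier, by 8.9 kcal/mol. The methoxy member's barrier moves by +3.3 kcal/mol from the gas phase to the conductor-like model of acetonitrile, the trifluoromethyl member's by +2.6 kcal/mol; the trifluoromethyl member's barrier less the methoxy member's makes a gap of -8.2 kcal/mol before the change and of -8.9 kcal/mol after, a move of 0.7 kcal/mol. Over 348 counted pairs, made of 443 reactions of this class, the same change of medium moves a barrier by 3.1 kcal/mol in the median and a pair's gap by 0.5 kcal/mol, sizes without sign; eight of ten gaps move by 1.0 kcal/mol or less; of the 252 pairs with a called gap in the gas phase the order is the same in the conductor-like model of acetonitrile for 222, the other way round for 2 and too close to call for 28; this pair is one of those counted. Where a further pair of the class comes in, the estimate of the gap in the conductor-like model of acetonitrile is the gap in the gas phase, to within 1.0 kcal/mol in eight cases of ten; a barrier by itself moves by 3.1 kcal/mol in the median, at least twice as far as a gap (0.5 kcal/mol); how true the continuum model is lies outside these numbers. Here the gap moves by 0.7 kcal/mol, which is within the allowance of 1.0 kcal/mol; the order of the two holds, with the trifluoromethyl member the lower in the gas phase as in the conductor-like model of acetonitrile.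

How often such an estimate holds was counted on some computed cases of the class; for further cases it may hold less often.

Each member's transition state is the endo one; the exo paths are not compared here. Endo and exo go by the alkene's methyl group here, and not by its trifluoromethyl or ether group.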